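Look at the board, everyone: `C[S@:8](=O)c1ccc(OC(F)(F)F)cc1.C[C:2](=[O:7])[O:4][OH:9]>>C[S@:8](=O)(c1ccc(OC(F)(F)F)cc1)=[O:9].C[C:2]([OH:7])=[O:4]`. The forecaster pictured the lone pair on S8 attacking the outer peroxide oxygen O9. As drawn, from left to right, this step is an oxidation of a sulfoxide to a sulfone by a peracid. Partner A is `C[S@:8](=O)c1ccc(OC(F)(F)F)cc1`, which bears S8, and partner B is `C[C:2](=[O:7])[O:4][OH:9]`, which bears C2, O4, H9, O7 and O9.

What can you read off the drawing yourself? S8-O9 forms and H9-O7 forms, while O9-H9 breaks and O9-O4 breaks. In the second product, C2-O7 drops to a single bond and O4-C2 rises to a double bond. So the hydrogen ends up on O7, and O4 stays on C2.

How hard should the attack on O9 be? The forecaster reasoned that a sulfur already oxidised once would be a weak nucleophile. It argued that the aryl ring with its trifluoromethoxy group would pull further electron density away from S8. The methyl group on C2 was thought to do nothing special for the electrophilic character of the peroxide. From these effects the forecaster inferred a figure for the barrier above the complex of the two partners.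

And the transition state? The forecaster expected O9-O4 to be considerably stretched. It expected H9-O7 to be still long. It concluded that partial peroxide cleavage with incomplete proton transfer would mean a central transition state.

Now for the calculation, and you need its terms at the outset: barriers are counted from the complex of the two partners; unless something else is named they are given in electronic energy with zero-point energy, in the gas phase, at ωB97M-V/def2-TZVP//B3LYP-D3(BJ)/def2-SVP. How much energy separates the start of the step from its end? The answer in the calculation is a -73.9 kcal/mol reaction energy in electronic energy with zero-point energy between the minima at the two ends of the path at ωB97M-V/def2-TZVP//B3LYP-D3(BJ)/def2-SVP in the gas phase.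

Now the climb, and what each partner pays for it. The 1.6 kcal/mol of electronic energy to distort partner A, the 23.6 kcal/mol of electronic energy to distort partner B and the electronic interaction energy of -19.9 kcal/mol between them add up to the barrier of 5.3 kcal/mol in electronic energy above the separated molecules at B3LYP-D3(BJ)/def2-SVP in the gas phase. For the climb out of the complex, the calculation arrives at a barrier in electronic energy with zero-point energy above the complex of the two partners at ωB97M-V/def2-TZVP//B3LYP-D3(BJ)/def2-SVP in the gas phase that comes to 23.9 kcal/mol. The blind forecast of 21.0 kcal/mol for the barrier in electronic energy with zero-point energy above the complex of the two partners at ωB97M-V/def2-TZVP//B3LYP-D3(BJ)/def2-SVP in the gas phase was 2.9 kcal/mol too low.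

What are the atoms doing at the top of that climb? For the peroxide bond, the calculation has an O9-O4 distance of 1.43 Å at the reactant end of the path and an O9-O4 distance of 1.81 Å at the transition state. The forecast of 1.88 Å for O9-O4 was 0.07 Å too long, which counts as a hit. For the bond that H9 forms to O7, you see an H9-O7 distance of 1.00 Å at the product end of the path and an H9-O7 distance of 1.65 Å at the transition state. The forecast of 1.55 Å for H9-O7 was 0.10 Å too short, which counts as a hit. O9 has two other bonds to ask about, and the optimised structure has an S8-O9 distance of 2.09 Å and an O9-H9 distance of 1.01 Å.

Where does the charge go? The bond orders are of Wiberg's kind, in the IAO basis and the charges are IAO charges, at B3LYP-D3(BJ)/def2-SVP. With that settled, partner A has given up 0.41 e of charge at the transition state, and partner B has taken up 0.41 e of charge at the transition state. On O4 you read O4 with a charge of -0.16 e at the reactant end of the path and O4 with a charge of -0.34 e at the transition state.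

How far has each bond travelled? Look at the peroxide bond: O9-O4 has covered 48% of the way to its product bond order. At the sulfur, S8-O9 has covered 32% of the way to its product bond order. Around H9, H9-O7 has covered 11% of the way to its product bond order, and O9-H9 has covered 9% of the way to its product bond order. Along the path H9-O7 and O9-H9 change together, and along the path O9-O4 changes before S8-O9. Along the path the bonds change in one stage. Put the bonds side by side: the four forming and breaking bonds have made 25% of their change in bond order on average at the transition state. The blind forecast that the transition state would be central does not hold: the saddle point is early.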